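Look at the reaction as drawn, `[CH2:2]=[O+:8][O-:3].c1ccc(S[CH:5]=[CH2:9])cc1>>c1ccc(S[C@H:5]2[CH2:2][O:8][O:3][CH2:9]2)cc1`, and begin with what sits on the reacting atoms. What does C5 carry? One hydrogen and a sulfur atom, and that sulfur bears a phenyl ring. Its partner in the double bond, C9, is a plain methylene end with two hydrogens. So one alkene carbon carries a group and the other carries none. The phenyl ring stands one atom away from C5, with the sulfur between them, and it touches none of the reacting atoms directly. Now turn to the smaller molecule, `[CH2:2]=[O+:8][O-:3]`. What do you find on C2? Two hydrogens and the double bond to O8. O8 bears the formal positive charge and is joined to O3, which bears the formal negative charge and carries nothing else. You can read this molecule as a chain of three reacting atoms, C2, O8 and O3, with hydrogens as its one kind of substituent. And the product, `c1ccc(SC2COOC2)cc1`? It holds a ring of five members, three carbons and two oxygens, with the two oxygens adjacent and the phenylthio group on one ring carbon.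

As drawn, from left to right, this step is a 1,3-dipolar cycloaddition of a carbonyl oxide to an alkene.

Which bonds change, then? Two bonds form. C2-C5 is a new bond, joining the methylene carbon of the smaller molecule to the carbon that bears sulfur. O3-C9 is the other new bond, joining the negatively charged oxygen to the methylene end of the alkene. C2-O8 drops to a single bond, and C5-C9 drops to a single bond as well. The oxygen-oxygen bond stands on both sides of the arrow, and the formal charges on O8 and O3 are gone in the product. Walk round the ring from C5 and you pass C2, O8, O3 and C9, and then you are back at C5, which keeps its hydrogen and its sulfur. Between the two ends of the step lies an exo transition state, and the calculation follows the path from that saddle point down to both sides. How far along that path does the saddle point lie, and where does it stand among the steps of its class?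

At B3LYP-D3(BJ)/def2-SVP in the gas phase: electronic energies, counted from the complex of the two partners; a bond's progress is the share made of its change in Wiberg bond order between the path's two ends. The barrier comes to 3.6 kcal/mol, the reaction energy to -56.0 kcal/mol. The saddle point in numbers: C2-C5 2.39 Å (bond order 0.25) and O3-C9 2.27 Å (bond order 0.25). At the saddle point the two forming bonds have come 24% of their way on the mean; its class, 66 steps computed alike, has a median of 21%, with eight of ten from 17% to 27%: this step lies inside that span. These steps split at their median reaction energy, -52.5 kcal/mol: the more downhill half has its saddle points at a median of 20%, the other half at 25%: in this class the bonds have come less far at the saddle points of the more downhill steps; this step is of the more downhill half. Over 154 classes computed alike the classes' saddle points lie at a median of 26% in the most downhill third of the classes, by their median reaction energies (-108.0 kcal/mol to -35.0 kcal/mol), of 39% in the middle third and of 51% in the third at the uphill end (-10.0 kcal/mol to +38.3 kcal/mol); this step's class, at -52.5 kcal/mol, stands in the first third; for related steps textbooks know this direction, the more downhill the earlier the saddle point, as the Hammond postulate. Eight of ten or more of the steps of this step's class keep within 6 points of its median; allow for as much on a next step of the class; less far the more downhill that next step is.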